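In `C[C:1]1=[CH:5][C@@H:4](c2cccnc2)[O:6]1>>C[C:1](/[CH:5]=[CH:4]/c1cccnc1)=[O:6]`, a methyl group sits on C1 and a pyridine ring on C4, which also carries one hydrogen and O6. C5 bears one hydrogen and stands between these two substituted carbons. The reactant is a four-membered ring that holds one oxygen atom and one carbon-carbon double bond. The step drawn here, read from left to right, is a four-electron ring opening of a 2H-oxete. Comparing the two drawn structures, one bond breaks, O6-C4, and no bond forms between atoms that were unbonded. O6-C1 rises to a double bond, C5-C4 rises to a double bond, and C1-C5 drops to a single bond. The product is an open-chain ketone with a carbon-carbon double bond next to the carbonyl group, and the pyridine ring stays on C4. All four bonds of the ring therefore change. How long is O6-C4 at the saddle point? How far has it come, and where do the other three bonds stand there? Which end of the breaking bond takes up electrons?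

The optimised saddle point has a single imaginary frequency of 569i cm-1. The path takes the ring from an O6-C4 distance of 1.48 Å at the reactant end of the path to an O6-C4 distance of 1.97 Å at the transition state. The charges are IAO charges and the bond orders are of Wiberg's kind, in the IAO basis, at B3LYP-D3(BJ)/def2-SVP. The breaking bond appears as O6-C4 with a bond order of 0.50 at the transition state, and O6-C4 stands at 48% of its change in bond order. The other three ring bonds appear as O6-C1 with a bond order of 1.32, C5-C4 with a bond order of 1.20 and C1-C5 with a bond order of 1.50. The oxygen end of the breaking bond carries a charge of -0.39 e on O6 at the reactant end of the path and then a charge of -0.44 e on O6 at the transition state. The carbon end carries a charge of 0.11 e on C4 at the reactant end of the path and then a charge of 0.07 e on C4 at the transition state. The saddle point is central, and along the path the bonds change in one stage.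

How high is this saddle point, and where does the step end? Unless something else is named, an energy here is a free energy (low modes after Grimme, 1 atm) at ωB97M-V/def2-TZVP on geometries from B3LYP-D3(BJ)/def2-SVP in the gas phase, and a barrier is counted from the reactant at its lowest located minimum. The ring opening has a barrier of 20.8 kcal/mol in free energy (low modes after Grimme, 1 atm) above the reactant at its lowest located minimum at ωB97M-V/def2-TZVP//B3LYP-D3(BJ)/def2-SVP in the gas phase. The step ends with a reaction energy of -27.2 kcal/mol in free energy (low modes after Grimme, 1 atm) between the separate, relaxed molecules of the two sides at ωB97M-V/def2-TZVP//B3LYP-D3(BJ)/def2-SVP in the gas phase.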